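What sits at the reacting atoms as drawn? The left side is `CS[C:4](=[S:6])[O:9][c:7]1ccccc1[N+](=O)[O-]`, a dithiocarbonate in which C4 carries a methylthio group, a double bond to S6 and a single bond to O9. O9 links C4 to C7, a carbon of a benzene ring, and the ring carbon next to C7 bears the nitro group.

What stands on the right? The product is `CS[C:4]([S:6][c:7]1ccccc1[N+](=O)[O-])=[O:9]`, also a dithiocarbonate. Here C4 has a double bond to O9 and a single bond to S6, and S6 links C4 to the ring through C7.

What class does the step belong to? The step drawn here, read from left to right, is a 1,3 shift of an aryl group from oxygen to sulfur in O-aryl thiono compounds.

Which bonds differ between the two sides? C7-S6 is the new bond on the product side, and C7-O9 is gone. O9-C4 rises to a double bond. C4-S6 drops to a single bond. S6, a terminal atom on the left, is a bridge between two carbons on the right. O9, a bridge between two carbons on the left, is a terminal carbonyl oxygen on the right.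

The comparison is of electronic energies in the gas phase; one set of geometries, optimised at B3LYP-D3(BJ)/def2-SVP, serves both levels; reaction energies are differences between the reactant and the product, each at its lowest located minimum.

For this step the calculation gives a reaction energy of -12.9 kcal/mol at M06-2X/def2-TZVP and of -14.1 kcal/mol at ωB97M-V/def2-TZVP, a shift of -1.2 kcal/mol.

Over 253 counted steps of this class, the shift has its median at -1.2 kcal/mol; -1.5 kcal/mol to -1.1 kcal/mol holds eight of ten; this step is among those counted and lies inside that span.

With a further step of this class in hand, take 1.2 kcal/mol off the value at M06-2X/def2-TZVP, and the result estimates that step's reaction energy at ωB97M-V/def2-TZVP, usually to within 0.3 kcal/mol, as far as that span reaches from the median; the margin is on the shift between the two levels alone, not on how accurate either level is.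

On this step -12.9 kcal/mol less 1.2 kcal/mol gives -14.1 kcal/mol, which is the value computed at ωB97M-V/def2-TZVP to the tenth; if the 1.2 kcal/mol is left out, the gap comes to 1.2 kcal/mol.

How often such an estimate holds was counted on some computed cases of the class; for further cases it may hold less often.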